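Question: how high is the barrier of the step below, and how much energy lies between its reactant and its product?

Which bond has to form, and how close are its two carbons at the transition state?

The step as drawn is `c1cccc(c1C(=O)N(C[CH:4]=[CH2:2])c1[c:8]cc(cn1)O)C>>c1(c(C)cccc1)C(=O)N1c2ncc(c[c:8]2[CH2:2][CH:4]C1)O`. Read left to right, the step is a six-membered ring closure by an aryl radical onto an allyl group.

In the reactant, C8 is the radical carbon of a pyridine ring, and it stands next to the ring carbon that carries the amide nitrogen. A hydroxyl group sits on the same ring, separated from C8 by one ring carbon. The amide nitrogen also bears the allyl group, whose terminal methylene C2 is double-bonded to C4, and an acyl group with a methyl-substituted benzene ring.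

Comparing the two drawings, C2-C8 forms and C2-C4 turns into a single bond. The radical centre sits on C4 in the product. No bond breaks in the drawing.

How long is the double bond in the reactant, and how long are the two reacting bonds at the saddle point? The optimised structures show C2-C4 measuring 1.32 Å at the start of the path and C2-C4 measuring 1.35 Å at the transition state, alongside C2-C8 measuring 2.31 Å in the transition structure. The product structure has a C2-C8 length of 1.51 Å at the product end and C2-C4 measuring 1.49 Å at the product end.

Now the energies: gas-phase electronic energy is meant, counted from the reactant-side minimum. The energies and geometries stem from OrbMol v2 (a neural network potential). For the climb, the calculation arrives at a barrier that comes to 5.1 kcal/mol. The step as a whole comes with a -40.2 kcal/mol reaction energy from start to end of the path. A single initial conformer underlies the barrier. The potential stands in for ωB97M-V in def2-TZVPD.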